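`COC(=O)O[C:4]1=[CH:6][C@H:9](c2ccccc2)[N:7]=[N:8][CH2:2]1>>COC(=O)O[C:4](/[CH:6]=[CH:9]\c1ccccc1)=[CH2:2].[N:7]#[N:8]`

`O=C[C:4]1=[CH:6][C@H:9](c2ccccc2)[N:7]=[N:8][CH2:2]1>>O=C[C:4](/[CH:6]=[CH:9]\c1ccccc1)=[CH2:2].[N:7]#[N:8]`

As drawn, from left to right, either reaction is a retro-Diels-Alder loss of dinitrogen from a 3,6-dihydropyridazine to a diene.

The single change between the two structures lies on C4: the methoxycarbonyloxy member carries a methoxycarbonyloxy group there, joined to the ring through oxygen, and the formyl member carries a formyl group, joined through its carbon. Every other atom is shared by the two. Each reactant is a six-membered ring of four carbons and two adjacent nitrogens, with one carbon-carbon double bond and one nitrogen-nitrogen double bond. Around the ring run C2, a methylene; C4, the substituted alkene carbon; C6, its alkene partner, bearing one hydrogen; C9, which bears a hydrogen and a phenyl group and is a stereocentre as drawn; then N7 and N8, with N8 closing the ring to C2. In both reactions C9-N7 and C2-N8 break, and no bond forms between atoms that were apart. N8-N7 leaves as dinitrogen, its double bond now a triple bond. In the chain of four carbons left behind, C9-C6 rises to a double bond, C4-C2 rises to a double bond, and C6-C4 drops to a single bond. C4 itself keeps both its carbon neighbours; it stands next to C2, one of the two carbons whose bond to nitrogen breaks, and two bonds away from C9, the other. Each member gives dinitrogen and an open-chain diene, with C2 as its methylene end, the C9-C6 double bond drawn cis, the phenyl group on C9 and the changed group on C4.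

The two barriers have the same kind of zero: the reactant at its lowest located minimum; no lower barrier is named where the two lie within 1.0 kcal/mol; one set of geometries, from the gas phase, serves both media; all barriers here are electronic energies from one level, B3LYP-D3(BJ)/def2-SVP. The methoxycarbonyloxy member's barrier stands at 9.9 kcal/mol and the formyl member's at 7.0 kcal/mol in the gas phase: the two lie 2.9 kcal/mol apart, and the formyl member has the lower barrier. In a conductor-like polarizable continuum model of toluene one finds a barrier of 10.9 kcal/mol for the methoxycarbonyloxy member and of 8.2 kcal/mol for the formyl member: the two lie 2.7 kcal/mol apart, and the formyl member has the lower barrier. From the gas phase to the conductor-like model of toluene the methoxycarbonyloxy member's barrier moves by +1.0 kcal/mol and the formyl member's by +1.2 kcal/mol; with its sign, as the formyl member's barrier less the methoxycarbonyloxy member's, the gap reads -2.9 kcal/mol and then -2.7 kcal/mol: a move of 0.2 kcal/mol. Across 315 counted pairs of 253 reactions in this class, the same change of medium moves a barrier by 1.1 kcal/mol in the median and a pair's gap by 0.2 kcal/mol, sizes without sign; eight of ten gaps move by 0.4 kcal/mol or less; taken over the 144 pairs whose gap is called in the gas phase: the same order in the conductor-like model of toluene in 127, the other order in none, too close to call in 17; this pair is among those counted. If a further pair of this class is in question, the gap in the conductor-like model of toluene is usually found within 0.4 kcal/mol of the gap in the gas phase; a barrier by itself moves by 1.1 kcal/mol in the median, at least twice as far as a gap (0.2 kcal/mol); none of these numbers says how accurate the continuum model is. Here the gap moves by 0.2 kcal/mol, which is within the allowance of 0.4 kcal/mol; the order of the two holds, with the formyl member the lower in the gas phase as in the conductor-like model of toluene.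

How often such an estimate holds was counted on some computed cases of the class; for further cases it may hold less often.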